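`CC/[N:8]=[C:4](\C)[N:5](C1CC1)[C:3](C)=O>>CC[N:8](/[C:4](C)=[N:5]/C1CC1)[C:3](C)=O`

`CC/[N:8]=[C:4](\C)[N:5](c1ccoc1)[C:3](C)=O>>CC[N:8](/[C:4](C)=[N:5]/c1ccoc1)[C:3](C)=O`

As drawn, from left to right, either reaction is a 1,3-shift of an acyl group between the two nitrogens of an amidine.

The single change between the two structures is the group on N5: a cyclopropyl group in the cyclopropyl member, a 3-furyl group in the 3-furyl member. The cyclopropyl group is a saturated ring of three carbon atoms. The 3-furyl group is a furan ring of five atoms, four carbons and one oxygen, attached through a ring carbon that has no bond to the oxygen. All else is common to the two reactants. N5 also bears an acetyl group through its carbonyl carbon C3 and is joined to C4, which carries a methyl group. C4 is double-bonded to N8, and N8 bears an ethyl group. In both members the new bond C3-N8 forms and the bond C3-N5 breaks, which places the acetyl group on the other nitrogen. N5-C4 rises to a double bond, and C4-N8 drops to a single bond. The group that differs stands directly on N5, an atom that loses a bond in this shift. Each product is again an amidine: N8 carries the ethyl and acetyl groups and has a single bond to C4, while N5 carries the ring group and has a double bond to C4.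

Each structure is the one optimised at B3LYP-D3(BJ)/def2-SVP, whatever the level of its energy; which barrier is the lower is said only for gaps over 1.0 kcal/mol; for either member a barrier is the height above the reactant at its lowest located minimum; all barriers here are electronic energies in the gas phase.

The barriers at B3LYP-D3(BJ)/def2-SVP are 29.9 kcal/mol for the cyclopropyl member and 25.1 kcal/mol for the 3-furyl member; the 3-furyl member's is the lower by 4.8 kcal/mol.

At B3LYP-D3(BJ)/def2-TZVP one finds a barrier of 30.7 kcal/mol for the cyclopropyl member and of 25.6 kcal/mol for the 3-furyl member, a gap of 5.1 kcal/mol with the 3-furyl member as the lower.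

The barriers move by +0.8 kcal/mol for the cyclopropyl member and by +0.5 kcal/mol for the 3-furyl member between B3LYP-D3(BJ)/def2-SVP and B3LYP-D3(BJ)/def2-TZVP; the gap between the two, counted as the 3-furyl member's barrier less the cyclopropyl member's, changes from -4.8 kcal/mol to -5.1 kcal/mol, by 0.3 kcal/mol.

Over 71 counted pairs, made of 64 reactions of this class, the sizes of the moves have these medians: 0.5 kcal/mol for a barrier, 0.5 kcal/mol for a gap; for eight of ten gaps the move is 0.8 kcal/mol or less; counted over the 50 pairs whose gap is called at B3LYP-D3(BJ)/def2-SVP: the same order at B3LYP-D3(BJ)/def2-TZVP in 45, the other order in none, too close to call in 5; the count holds this pair too.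

When a further pair of the class is taken up, the gap at B3LYP-D3(BJ)/def2-SVP stands for the gap at B3LYP-D3(BJ)/def2-TZVP, give or take 0.8 kcal/mol in eight cases of ten; a barrier by itself moves by 0.5 kcal/mol in the median, no further than a gap (0.5 kcal/mol); what is counted is how the change of level carries through a pair, not the error of either level.

With 0.3 kcal/mol, the move of this pair's gap lies within the 0.8 kcal/mol that eight of ten keep; and the order stands: the lower barrier is the 3-furyl member's at B3LYP-D3(BJ)/def2-SVP and at B3LYP-D3(BJ)/def2-TZVP.

How often such an estimate holds was counted on some computed cases of the class; for further cases it may hold less often.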